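`C[C:2]#[N+:1][CH-:6]/[CH:9]=[C:3](/c1cccc(C#N)c1)[CH3:8]`

A methyl group sits on C2 and a second methyl group, C8, on C3, where it shares the carbon with a phenyl ring that bears a cyano group in the meta position; the reaction as drawn is `C[C:2]#[N+:1][CH-:6]/[CH:9]=[C:3](/c1cccc(C#N)c1)[CH3:8]>>C/[CH:2]=[N:1]/[CH:6]=[CH:9]\[C:3](c1cccc(C#N)c1)=[CH2:8]`. The step drawn here, read from left to right, is a [1,6] shift of hydrogen from a methyl group, cis to the dipole on the far carbon of the vinyl group, to the nitrile carbon of a C-vinyl nitrile ylide, giving a 2-azatriene. In the reactant, C2 is triply bonded to N1, which carries the formal positive charge, and N1 is joined to C6, which carries the formal negative charge and one hydrogen. C6 is singly bonded to C9, and C9 is doubly bonded to C3. From C2 through N1, C6, C9 and C3 to C8 the chain counts six atoms, with H8 on C8 at one end and C2, which has no hydrogen, at the other. H8 is the atom that changes place: the H8-C8 bond breaks and the H8-C2 bond forms. In the same step C3-C9 drops to a single bond, and C8-C3 and C9-C6 each rise to a double bond, the latter drawn with N1 and C3 cis. New in the product are the former H8 on C2, which now has a double bond to N1 beside its methyl group, and the methylene end C8 on C3; the formal charges on N1 and C6 are gone. Electronic energies in the gas phase, barriers from the reactant at its lowest located minimum; both levels on geometries from B3LYP-D3(BJ)/def2-SVP. At M06-2X/def2-TZVP this step's barrier is 15.6 kcal/mol, at ωB97M-V/def2-TZVP 13.9 kcal/mol: a move by -1.7 kcal/mol. The moves of 166 steps computed alike in its class have the median -1.0 kcal/mol; eight of ten of those steps lie between -1.5 kcal/mol and -0.7 kcal/mol: this step lies under the lower end of that span. Take what M06-2X/def2-TZVP gives for the barrier of a next step computed alike, add the class's median, and the result estimates the ωB97M-V/def2-TZVP barrier within an allowance of 0.5 kcal/mol: it held in eight of ten or more of these steps. This step's own barriers, 15.6 kcal/mol at M06-2X/def2-TZVP and 13.9 kcal/mol at ωB97M-V/def2-TZVP, differ by 1.7 kcal/mol; once the median is added the distance is 0.7 kcal/mol (the sum: 14.6 kcal/mol): outside the allowance. This step is itself among the 166 steps counted.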